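A: Take the two reactants as drawn, `CO[C:2]1=[N:4][C@H:6](OC)[CH2:1]1` and `COC1=N[C@H](C2OCCO2)C1`. Each is a four-membered ring holding one carbon-nitrogen double bond, and each carries a methoxy group on the doubly bonded ring carbon.

B: And the atoms that react?

A: C2 bears that methoxy group and is double-bonded to N4. N4 is joined to C6, C6 to the methylene carbon C1, and C1 back to C2. The one difference stands on C6: a methoxy group in one member, a dioxolanyl group in the other. In the methoxy member an oxygen is bonded straight to C6. In the dioxolanyl member a carbon stands between C6 and the two ring oxygens.

B: What happens in the opening?

A: C1-C6 breaks. C1-C2 rises to a double bond, N4-C6 rises to a double bond, and C2-N4 drops to a single bond. The ring opens to a chain, `C=C(/N=C/OC)OC` from the methoxy member and `C=C(/N=C/C1OCCO1)OC` from the other. The varied group sits right on an atom that loses a bond.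

B: What would one expect of that group from the structures alone?

A: The forecaster reasoned that the methoxy oxygen on C6 would lend a lone pair to the orbital emerging there as C1-C6 stretches. The forecaster thought this would stabilise the transition state. The oxygens of the dioxolanyl group would be one bond removed and could not donate into C6 directly. The forecaster judged that this group would behave like an alkyl substituent. The forecaster concluded that the methoxy member would have the lower barrier and estimated the gap between the two. Now the energies. Unless something else is named, an energy here is an electronic energy at ωB97M-V/def2-TZVP on geometries from B3LYP-D3(BJ)/def2-SVP in the gas phase, and a barrier is counted from the reactant at its lowest located minimum. The blind forecast that the methoxy member would have the lower barrier holds: the barrier in electronic energy above the reactant at its lowest located minimum at ωB97M-V/def2-TZVP//B3LYP-D3(BJ)/def2-SVP in the gas phase for the 1,3-dioxolan-2-yl member, 41.4 kcal/mol, is higher than that for the methoxy member, 28.1 kcal/mol.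

B: And the gap?

A: The barrier in electronic energy above the reactant at its lowest located minimum at ωB97M-V/def2-TZVP//B3LYP-D3(BJ)/def2-SVP in the gas phase of the methoxy member lies 13.3 kcal/mol below that of the 1,3-dioxolan-2-yl member. The blind forecast of 6.0 kcal/mol for the gap by which the methoxy member would lie below the other, both barriers taken in electronic energy above the reactant at its lowest located minimum at ωB97M-V/def2-TZVP//B3LYP-D3(BJ)/def2-SVP in the gas phase, came out 7.3 kcal/mol too small.

B: Does the effect hang on the level?

A: Alongside those, the barrier in electronic energy above the reactant at its lowest located minimum at B3LYP-D3(BJ)/def2-SVP in the gas phase for the 1,3-dioxolan-2-yl member, 38.1 kcal/mol, is higher than that for the methoxy member, 24.2 kcal/mol.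

B: Now the transition states. The group stands on C6, and the bond to ask about is C1-C6. How long is it in each member?

A: In the optimised structures, C1-C6 at the transition state of the methoxy member, 2.10 Å, is shorter than that bond at the transition state of the 1,3-dioxolan-2-yl member, 2.17 Å.

B: Where does each transition state lie on the path?

A: The transition state is central in both members.

B: And where does the step end?

A: For the two chains, the reaction energy in electronic energy between the separate, relaxed molecules of the two sides at ωB97M-V/def2-TZVP//B3LYP-D3(BJ)/def2-SVP in the gas phase for the 1,3-dioxolan-2-yl member, 9.1 kcal/mol, is higher than that for the methoxy member, -4.9 kcal/mol.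

B: Does the C1-C6 distance at the transition state go with the barrier in this pair?

A: In this pair the lower barrier in electronic energy above the reactant at its lowest located minimum at ωB97M-V/def2-TZVP//B3LYP-D3(BJ)/def2-SVP in the gas phase goes with the shorter C1-C6 distance at the transition state.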